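The forecaster could see the two drawn structures, the list of bonds that change, and the method that was going to be used; it saw no energy, no length and no charge. The starting material is `C/C=N\NC1NO1`, a three-membered ring of one carbon, one oxygen and one nitrogen, with a hydrazone chain hanging from the ring carbon through a nitrogen that carries a hydrogen. In the labelled drawing, `C/C=N\N[CH:6]1[O:3][NH:2]1`, the ring atoms are C6, O3 and N2. The product is `C/C=N\[NH+]=[CH:6]\[NH:2][O-:3]`, an open chain with a formal positive charge on the chain nitrogen next to C6 and a formal negative charge on O3, which stays attached to N2. Only C6-O3 breaks, and no bond forms.

The forecaster reasoned that the lone pair on the chain nitrogen next to C6 would push toward the carbon as the oxygen leaves. It expected this push, and the readiness of a small ring with weak bonds to open, to make the cleavage easier than a plain cleavage of a carbon-oxygen bond into ions. Against that, the forecaster argued that separating charge with no solvent around should be costly, and that this cost would keep the barrier from being small. The forecaster thought that the conjugation that pays for the separated charge would only develop once the carbon-oxygen bond is largely gone. It therefore expected a saddle point lying close to the product side, and it guessed a strongly stretched carbon-oxygen distance there.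

Now to the geometry of the ring bond. The optimised ring has C6-O3 at 1.40 Å at the reactant end of the path, and the saddle point shows C6-O3 at 2.02 Å at the transition state. On that distance, the forecast of 2.05 Å for C6-O3 came out 0.03 Å too long, which counts as a hit.

How far the electrons have moved is the next question, and a word on terms comes with it: by bond order is meant the Wiberg bond order in the IAO basis, by charge the IAO charge, at B3LYP-D3(BJ)/def2-SVP. The saddle point has C6-O3 with a bond order of 0.32 at the transition state and C6-N2 with a bond order of 1.27. In the calculation, C6-O3 has made 96% of its change in bond order. The oxygen carries -0.35 e on O3 at the reactant end of the path and -0.60 e on O3 at the transition state. The carbon it leaves has 0.28 e on C6 at the reactant end of the path and 0.24 e on C6 at the transition state. Along the way the path has a single stage. As to where the saddle point lies, the blind forecast that the transition state would be late holds: the saddle point is late.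

That leaves the energies, and their convention is this: what follows is electronic energy at M06-2X/def2-TZVP on geometries from B3LYP-D3(BJ)/def2-SVP in the gas phase wherever nothing else is named, with each barrier counted from the minimum at the reactant end of the path. From ring to open chain the computed change is a reaction energy of -7.8 kcal/mol in electronic energy between the minima at the two ends of the path at M06-2X/def2-TZVP//B3LYP-D3(BJ)/def2-SVP in the gas phase. The opening of the ring has a 37.9 kcal/mol barrier in electronic energy above the minimum at the reactant end of the path at M06-2X/def2-TZVP//B3LYP-D3(BJ)/def2-SVP in the gas phase. The blind forecast of 28.0 kcal/mol for the barrier in electronic energy above the minimum at the reactant end of the path at M06-2X/def2-TZVP//B3LYP-D3(BJ)/def2-SVP in the gas phase came out 9.9 kcal/mol too low.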